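The forecaster reasoned that this is a double bond adding across a carbonyl group inside one molecule. The starting material is `C/C(=C/N)CC(=O)O`, and with labels the step reads `C/[C:9](C[C:8](O)=[O:5])=[CH:3]/N>>C[C@@:9]12C[C@:8]1(O)[O:5][C@@H:3]2N`. The drawn structures show what has to happen. C8-C9 forms, C3-O5 forms, and the reacting atoms C9, C3, O5 and C8 make up a ring of four. In the product `C[C@@:9]12C[C@:8]1(O)[O:5][C@@H:3]2N` that oxygen-containing ring shares an edge with a three-membered carbon ring built from C9, the methylene carbon and C8. The amino group stands on C3, the methyl group on C9, and the hydroxyl group stays on C8.

From there the forecaster reasoned that the amino group should make C9 the attacking carbon of the alkene. It expected C9 to push electrons into the carbonyl carbon C8 while C3 would take on positive character and O5 would become alkoxide-like. The forecaster thought that O5 would then close onto C3. On the distances, it expected the carbon-carbon contact at the saddle point to be close to a normal single bond, and it expected the carbon-oxygen contact to be stretched yet inside contact range.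

On the barrier, the forecaster argued that several things should work against the step. It thought that an acid carbonyl would be a poor partner for attack, that the alkene would give up its link with the amino group, and that no solvent would be there to support separated charge. The forecaster held that building two small fused rings should be the main cost. It expected that this cost would push the geometry toward the product before the top of the hill, so it guessed a late transition state. It guessed a high barrier as well.

Now to what the calculation gives, beginning with geometry. The saddle point shows 1.65 Å for C8-C9 and 2.13 Å for C3-O5 at the transition state. For reference, the finished product has C8-C9 at 1.51 Å at the product end of the path and C3-O5 at 1.49 Å. To judge how far each bond has come, a convention is needed: the bond orders are of Wiberg's kind, in the IAO basis and the charges are IAO charges, at B3LYP-D3(BJ)/def2-SVP. With that settled, C8-C9 has made 72% of its change in bond order at the transition state, and C3-O5 has made 31% of its change in bond order. The calculation also finds that at the transition state, C3-O5 is less advanced than C8-C9. Averaged over the pair, on average the two forming bonds stand at 51% of their change in bond order at the transition state, and the calculation gives a synchronicity of 0.60 at the transition state. As for the course of the step, the path has a single stage.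

The charges speak to the polar picture. At the start the calculation gives a charge of -0.03 e on C3 at the reactant end of the path and a charge of -0.48 e on O5. At the saddle point it gives a charge of 0.18 e on C3 at the transition state and a charge of -0.66 e on O5.

Next comes the question of how high the hill is. For that, energies are given in electronic energy at ωB97M-V/def2-TZVP//B3LYP-D3(BJ)/def2-SVP in the gas phase, unless something else is named, and a barrier is counted from the minimum at the reactant end of the path. The calculation gives a 69.8 kcal/mol barrier in electronic energy above the minimum at the reactant end of the path at ωB97M-V/def2-TZVP//B3LYP-D3(BJ)/def2-SVP in the gas phase. How much depends on the functional chosen? Here the same saddle point gives a barrier in electronic energy above the minimum at the reactant end of the path in the gas phase of 71.0 kcal/mol at B3LYP-D3(BJ)/def2-SVP, 70.6 kcal/mol at M06-2X/def2-TZVP and 69.8 kcal/mol at ωB97M-V/def2-TZVP. For the whole step the calculation gives a reaction energy of 46.5 kcal/mol in electronic energy between the minima at the two ends of the path at ωB97M-V/def2-TZVP//B3LYP-D3(BJ)/def2-SVP in the gas phase.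

That leaves the four guesses, taken one at a time. On the carbon-carbon distance, the blind forecast of 1.80 Å for C8-C9 at the transition state came out 0.15 Å too long, which counts as a hit. On the carbon-oxygen distance, the forecast of 2.05 Å for C3-O5 came out 0.08 Å too short, which counts as a hit. On the place of the saddle point along the way, the blind forecast that the transition state would be late does not hold: the transition state is central. On the height of the hill, the blind forecast of 52.0 kcal/mol for the barrier in electronic energy above the minimum at the reactant end of the path at ωB97M-V/def2-TZVP//B3LYP-D3(BJ)/def2-SVP in the gas phase came out 17.8 kcal/mol too low.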